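`C/[N:7]=[N+:6](\C)[N-:5]C.c1coc([C:9]#[CH:1])c1`

Five atoms make up the ring in which the bonds change: N5, N6 and N7 on one side, C1 and C9 on the other. The reaction as drawn is `C/[N:7]=[N+:6](\C)[N-:5]C.c1coc([C:9]#[CH:1])c1>>C[N:7]1[N:6](C)[N:5](C)[C:9](c2ccco2)=[CH:1]1`. In it, partner A is `C/[N:7]=[N+:6](\C)[N-:5]C`, which bears N5, N6 and N7, and partner B is `[CH:1]#[C:9]c1ccco1`, which bears C1 and C9. The step drawn here, read from left to right, is a 1,3-dipolar cycloaddition of an azimine to an alkyne.

Start with the drawing. Two new bonds form, N7-C1 and N5-C9. N7-N6 drops to a single bond. C1-C9 is drawn triple in partner B and double in the product. Each of the three nitrogens carries a methyl group, and in partner A, N6 has the formal positive charge and N5 the formal negative one. C9 carries the furan ring and C1 a hydrogen. The two carbons are different, and the two end nitrogens are drawn differently too. Do the two new bonds grow at the same pace? If one runs ahead, which one? How far along the path does the transition state lie?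

The bond orders are of Wiberg's kind, in the IAO basis, at B3LYP-D3(BJ)/def2-SVP. At the saddle point the optimised structure has N7-C1 at 1.99 Å and N5-C9 at 2.40 Å at the transition state. Read as bond orders, the bond order of N7-C1 at the transition state, 0.41, is larger than that of N5-C9, 0.21. The bonds inside each partner stand at a bond order of 1.26 for N7-N6 at the transition state, a bond order of 2.41 for C1-C9 and a bond order of 1.37 for N6-N5. In terms of progress, N7-C1 has covered 37% of the way to its product bond order, and N5-C9 has covered 20% of the way to its product bond order. Along the path N7-C1 changes before N5-C9. The path runs in one stage, and this is an early transition state.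

How high is the climb? Unless something else is named, an energy here is an electronic energy at ωB97X-D/def2-SVP on geometries from B3LYP-D3(BJ)/def2-SVP in the gas phase, and a barrier is counted from the complex of the two partners. The calculation finds a barrier of 15.8 kcal/mol in electronic energy above the complex of the two partners at ωB97X-D/def2-SVP//B3LYP-D3(BJ)/def2-SVP in the gas phase.

What does it cost to bend each partner into shape? The electronic distortion energy of partner A at B3LYP-D3(BJ)/def2-SVP in the gas phase, 22.1 kcal/mol, is larger than that of partner B, 8.4 kcal/mol. The 22.1 kcal/mol of electronic energy to distort partner A, the 8.4 kcal/mol of electronic energy to distort partner B and the electronic interaction energy of -11.3 kcal/mol between them add up to the barrier of 19.2 kcal/mol in electronic energy above the separated molecules at B3LYP-D3(BJ)/def2-SVP in the gas phase.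

Which filled orbital lies nearer the other partner's empty one? The gap from the HOMO of partner B to the LUMO of partner A at B3LYP-D3(BJ)/def2-SVP, 5.5 eV, is larger than the gap from the HOMO of partner A to the LUMO of partner B at B3LYP-D3(BJ)/def2-SVP, 4.4 eV.

Where does the step end? The finished ring comes with a -54.5 kcal/mol reaction energy in electronic energy between the minima at the two ends of the path at ωB97X-D/def2-SVP//B3LYP-D3(BJ)/def2-SVP in the gas phase. With the geometries unchanged, a better level, ωB97M-V/def2-TZVP, gives this step a barrier of 16.9 kcal/mol above the complex of the two partners and a reaction energy of -48.8 kcal/mol.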